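`[C-:2]#[O+:8].NC(=O)[C:3]1([OH:9])C[CH2:7]1`

Bonds to be made and broken: C2-H9 forms, C7-C2 forms, O9-H9 breaks, C7-C3 breaks. The whole step is `[C-:2]#[O+:8].NC(=O)[C:3]1([OH:9])C[CH2:7]1>>NC(=O)[C:3](C[CH2:7][CH:2]=[O:8])=[O:9]`.

Reading the structures. The reactant `NC(=O)[C:3]1([OH:9])C[CH2:7]1` is a three-membered carbon ring; C3 is the ring carbon that carries both the hydroxyl group (O9, H9) and the primary amide group, and C7 is one of the two ring methylenes. The other reactant, `[C-:2]#[O+:8]`, is carbon monoxide, drawn with a formal minus on C2 and a formal plus on O8. In the product `NC(=O)[C:3](=[O:9])C[CH2:7][CH:2]=[O:8]` the small ring is gone. C2 is now bonded to C7 and carries the former H9, so it has turned into an aldehyde carbon. O9 has given up its hydrogen, and C3-O9 rises to a double bond, a ketone next to the amide, while C2-O8 drops from a triple to a double bond. The net result is an open chain with carbon monoxide inserted at C7.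

At the saddle point, five of the six named atoms form a ring; one bond that changes lies outside that ring.

Saddle point and the minima on both sides were optimised at B3LYP-D3(BJ)/def2-SVP; the other levels are single points on those geometries. Questions for myself: how high is the barrier at the geometry's own level, and by how much does the number differ at each of the other levels?

Convention, noted once: barriers are counted from the separated molecules; unless something else is named they are given in electronic energy, in the gas phase, at B3LYP-D3(BJ)/def2-SVP.

Shifts come ahead of absolute values. Dispersion term: at B3LYP-D3(BJ)/def2-SVP, in electronic energy, the D3(BJ) dispersion term lowers the barrier, counted from the separated molecules, by 3.8 kcal/mol. For the next level, going from B3LYP-D3(BJ)/def2-SVP to M06-2X/def2-TZVP//B3LYP-D3(BJ)/def2-SVP, in electronic energy in the gas phase, raises the barrier, counted from the separated molecules, by 12.3 kcal/mol. Then the remaining one: going from B3LYP-D3(BJ)/def2-SVP to ωB97M-V/def2-TZVP//B3LYP-D3(BJ)/def2-SVP, in electronic energy in the gas phase, raises the barrier, counted from the separated molecules, by 11.5 kcal/mol.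

Now the barriers themselves, as computed: the barrier in electronic energy above the separated molecules in the gas phase, always with the saddle point and the minima on both sides as optimised at B3LYP-D3(BJ)/def2-SVP, comes to 35.8 kcal/mol at B3LYP-D3(BJ)/def2-SVP, 39.5 kcal/mol at B3LYP/def2-SVP, 48.1 kcal/mol at M06-2X/def2-TZVP and 47.3 kcal/mol at ωB97M-V/def2-TZVP.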